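The isobutyl member: `CC(C)C[N+:6]([BH-:5](C)C)=[CH2:7]>>CC(C)C[N:6]([B:5](C)C)[CH3:7]`. The 3-chlorophenyl member: `C[BH-:5](C)[N+:6](c1cccc(Cl)c1)=[CH2:7]>>C[B:5](C)[N:6](c1cccc(Cl)c1)[CH3:7]`. As drawn, from left to right, either reaction is a hydride shift from boron to carbon in the Lewis adduct of a borane and an imine.

One thing differs between the two structures: the group on N6. In the isobutyl member that group reaches N6 through its methylene carbon, and the chain branches one carbon further out. In the 3-chlorophenyl member N6 is bonded directly to a carbon of a benzene ring, with the chlorine meta to that carbon. The rest of each reactant is drawn identically. B5 holds two methyl groups and H5, carries a formal minus charge and is bonded to N6. N6 carries a formal plus charge and has a double bond to C7, a terminal methylene carbon. The varied group therefore sits on N6, the atom between B5 and C7, and is one bond away from each of them. In both reactions H5-C7 forms and B5-H5 breaks, and C7-N6 drops to a single bond. Each product is a neutral molecule with no formal charges. C7 has become a methyl group on N6, and N6 has three neighbours: that methyl group, the varied group and B5. B5 keeps its two methyl groups and now has three bonds.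

The level B3LYP-D3(BJ)/def2-SVP and the gas phase apply to every barrier here; both kinds of energy are computed on one set of geometries, optimised at B3LYP-D3(BJ)/def2-SVP, with the harmonic frequencies from there; the zero of both barriers is the reactant at its lowest located minimum; two barriers that lie 1.0 kcal/mol or less apart count as too close to call; the free energies are for 298.15 K, each molecule taken as an ideal gas at 1 atm. In electronic energy the barrier is 28.0 kcal/mol for the isobutyl member and 24.6 kcal/mol for the 3-chlorophenyl member, a gap of 3.4 kcal/mol with the 3-chlorophenyl member as the lower. In free energy one finds a barrier of 26.6 kcal/mol for the isobutyl member and of 22.5 kcal/mol for the 3-chlorophenyl member; the gap is 4.1 kcal/mol, and the lower barrier is the 3-chlorophenyl member's. From electronic energy to free energy the isobutyl member's barrier moves by -1.4 kcal/mol and the 3-chlorophenyl member's by -2.1 kcal/mol: the gap (the 3-chlorophenyl member's barrier less the isobutyl member's) goes from -3.4 kcal/mol to -4.1 kcal/mol and so moves by 0.7 kcal/mol. Over 115 counted pairs, made of 80 reactions of this class, the sizes of the moves have these medians: 0.7 kcal/mol for a barrier, 0.6 kcal/mol for a gap; for eight of ten gaps the move is 1.3 kcal/mol or less; of the 75 pairs whose gap is called in electronic energy, the order in free energy is the same in 66, the reverse in none and too close to call in 9; this pair is one of those counted. With a further pair of the class in view, carry the gap over from electronic energy to free energy unchanged and allow 1.3 kcal/mol, which covers eight cases of ten; a barrier by itself moves by 0.7 kcal/mol in the median, more than a gap (0.6 kcal/mol) but less than twice as far; what is counted is what the change of the kind of energy does to a pair's gap, not the error of the harmonic treatment. This pair's gap moves by 0.7 kcal/mol, within the allowance of 1.3 kcal/mol; the order of the two holds, with the 3-chlorophenyl member the lower in electronic energy as in free energy.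

How often such an estimate holds was counted on some computed cases of the class; for further cases it may hold less often.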